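Question: how high is the barrier for the addition of `C=C[N:1]=[N+:6]=[N-:2]` to `C[C:4]1=[CH:3]C1`, how long are the two forming bonds at the saddle point, and where on the path does that saddle point lie?

The forecaster could see the drawn structures, the list of bonds that change, and the level and medium that were asked for. It saw no energy, no length and no bond order from the calculation. To fix the names, partner A is `C=C[N:1]=[N+:6]=[N-:2]`, which bears N1, N2 and N6, and partner B is `C[C:4]1=[CH:3]C1`, which bears C3 and C4. In the labelled drawing the whole step is `C=C[N:1]=[N+:6]=[N-:2].C[C:4]1=[CH:3]C1>>C=C[N:1]1[N:6]=[N:2][C@:4]2(C)C[C@H:3]12`. Two bonds are new in the product: N1-C3 forms, and N2-C4 forms. N1 is the nitrogen that carries the vinyl group, N2 is the terminal nitrogen, and N6 stands between them. C4 carries the methyl group and C3 carries a hydrogen. C3-C4 drops to a single bond, and so does N1-N6. The product has a ring of five atoms joined along the C3-C4 edge to the ring of three carbons.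

The forecaster reasoned that the double bond inside the small ring would be a very willing partner, since turning its two carbons from trigonal to tetrahedral should relieve the ring. It expected the barrier to lie well under that of an ordinary alkene with the same nitrogen chain. The vinyl group on N1 was thought to extend the conjugation of the chain, and that should take the barrier down a little further. The forecaster argued that the release from the small ring and the two new sigma bonds should make the reaction give off much heat. It inferred that the transition state should therefore come early, with both forming bonds still long. For the two lengths the forecaster reasoned from the methyl group on C4. It expected the bond from N1 to the carbon without the methyl group to be the more advanced and the shorter. The bond from N2 to the carbon with the methyl group should, in the forecaster's view, be the longer one.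

Now the geometry of the optimised saddle point, where the reacting atoms form a ring of five atoms. On the side of the vinyl-bearing nitrogen the calculation finds an N1-C3 distance of 2.26 Å at the transition state. The forecast of 2.25 Å for N1-C3 was 0.01 Å too short, which counts as a hit. On the side of the terminal nitrogen the optimised structure has an N2-C4 distance of 2.24 Å. For this second contact, the forecast of 2.40 Å for N2-C4 was 0.16 Å too long. Set next to each other, N1-C3 at the transition state, 2.26 Å, and N2-C4, 2.24 Å, are about the same. For reference, the finished ring shows an N1-C3 distance of 1.43 Å at the product end of the path and an N2-C4 distance of 1.45 Å.

The next question is how far the bonding has come at that point. As a convention for what comes next, the charges are IAO charges and the bond orders are of Wiberg's kind, in the IAO basis, at B3LYP-D3(BJ)/def2-SVP. Counted bond by bond, N1-C3 stands at 24% of its change in bond order at the transition state, and N2-C4 stands at 25% of its change in bond order. The alkene bond of partner B stands at a C3-C4 bond order of 1.58. Within the nitrogen chain of partner A the computed values are an N1-N6 bond order of 1.41 and an N6-N2 bond order of 2.16. On the course of the path, the path has a single stage. On the place of the saddle point along it, the blind forecast that the transition state would be early holds: this is an early transition state.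

What remains is the energy. For all energies here, the level is M06-2X/def2-TZVP//B3LYP-D3(BJ)/def2-SVP in the gas phase and the energies are given in enthalpy, unless something else is named; a barrier is counted from the separated molecules. The price of bringing each molecule into shape can be asked separately: the 15.9 kcal/mol of electronic energy to distort partner A, the 6.1 kcal/mol of electronic energy to distort partner B and the electronic interaction energy of -11.9 kcal/mol between them add up to the barrier of 10.1 kcal/mol in electronic energy above the separated molecules at B3LYP-D3(BJ)/def2-SVP in the gas phase. Across the whole step the calculation gives a reaction energy in enthalpy between the separate, relaxed molecules of the two sides at M06-2X/def2-TZVP//B3LYP-D3(BJ)/def2-SVP in the gas phase that comes to -50.5 kcal/mol. The height of the barrier depends on the functional and the basis set: with the saddle point and the minima on both sides kept as optimised at B3LYP-D3(BJ)/def2-SVP, the barrier in enthalpy above the separated molecules in the gas phase comes to 10.5 kcal/mol at B3LYP-D3(BJ)/def2-SVP, 13.5 kcal/mol at PBE0-D3(BJ)/def2-TZVP, 14.7 kcal/mol at ωB97X-D/def2-SVP, 18.2 kcal/mol at ωB97X-D/def2-TZVP and 18.6 kcal/mol at M06-2X/def2-TZVP. Against the value named at the end of that series, the blind forecast of 12.0 kcal/mol for the barrier in enthalpy above the separated molecules at M06-2X/def2-TZVP//B3LYP-D3(BJ)/def2-SVP in the gas phase was 6.6 kcal/mol too low.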